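Let us begin with what the forecaster could see: the structures, the bonds that change, the level, the medium and what was asked, and of the calculation's numbers nothing at all. We put the same thing on the board, so that we stand where it stood: `C[CH2:4][CH2:1][NH:6][CH:5](N)NN>>NN[C:5](=[NH2+])[NH:6][CH2-:1].C[CH3:4]`.

We read the left side slowly. A propyl chain hangs on N6, with C1 as the carbon bound to that nitrogen and C4 as the next carbon along the chain. N6 is also joined to C5, and C5 carries H5, an amino group and a hydrazino group, which makes three nitrogens on one carbon. Now the right side. Ethane has left, built from the methyl group, C4 and H5. The remaining fragment has C1 as a methylene with a negative formal charge, and C5 doubly bonded to its former amino nitrogen, which bears a positive formal charge. So C4-H5 forms, C1-C4 breaks and C5-H5 breaks, and at the transition state H5, C5, N6, C1 and C4 form a ring of five atoms.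

What would somebody make of this with only a pen? The forecaster reasoned that H5 would leave C5 with hydride character. It reasoned that the three nitrogens on C5 would make that hydrogen easy to give up and would help carry the positive charge left behind. The forecaster judged C4 a poor place to receive the hydrogen, since the electron pair of the breaking carbon-carbon bond would have to stay on C1. A primary carbanion beside a single nitrogen should be only weakly stabilised, and separating charges inside one isolated molecule should cost a great deal. The forecaster expected products lying far uphill of the reactant. It concluded that the transition state should be late and should closely resemble the charge-separated product. The forecaster judged the five-atom ring a poor geometry for a hydrogen transfer. The forecaster inferred a figure for the barrier from those three costs: the ring, the weak anion and the charge separation. At such a transition state C4-H5 should already be fairly short, and C5-H5 should be stretched.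

We wipe that side of the board and turn to the calculation. Energies need a convention: barriers are counted from the minimum at the reactant end of the path; unless something else is named they are given in electronic energy, in the gas phase, at M06-2X/def2-TZVP//B3LYP-D3(BJ)/def2-SVP. We write the overall change down to begin with, and the calculation gives a 51.6 kcal/mol reaction energy in electronic energy between the minima at the two ends of the path at M06-2X/def2-TZVP//B3LYP-D3(BJ)/def2-SVP in the gas phase. The climb itself comes out as an 88.6 kcal/mol barrier in electronic energy above the minimum at the reactant end of the path at M06-2X/def2-TZVP//B3LYP-D3(BJ)/def2-SVP in the gas phase. The blind forecast of 85.0 kcal/mol for the barrier in electronic energy above the minimum at the reactant end of the path at M06-2X/def2-TZVP//B3LYP-D3(BJ)/def2-SVP in the gas phase lies 3.6 kcal/mol under the calculated value.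

Now the geometry, taking the bond to the hydrogen's new partner, with a C4-H5 distance of 1.10 Å at the product end of the path and a C4-H5 distance of 1.48 Å at the transition state. The forecast of 1.32 Å for C4-H5 is 0.16 Å shorter than the calculated value. On the side the hydrogen leaves, the optimised structures have a C5-H5 distance of 1.11 Å at the reactant end of the path and a C5-H5 distance of 1.34 Å at the transition state. The forecast of 1.48 Å for C5-H5 is 0.14 Å longer than the calculated value. The carbon-carbon bond shows a C1-C4 distance of 1.53 Å at the reactant end of the path and a C1-C4 distance of 2.60 Å at the transition state.

For the next question we need a scale: bond orders are Wiberg bond orders in the IAO basis and charges are IAO charges, at B3LYP-D3(BJ)/def2-SVP. We write the charges in pairs. For C4 we have a charge of -0.23 e on C4 at the reactant end of the path and a charge of -0.42 e on C4 at the transition state. For C5 the pair is a charge of 0.19 e on C5 at the reactant end of the path and a charge of 0.13 e on C5 at the transition state. For H5 it is a charge of 0.09 e on H5 at the reactant end of the path and a charge of 0.12 e on H5 at the transition state. By these charges, the guess that H5 would leave with hydride character does not hold: H5 stays positive and C5 becomes less positive.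

How far has each bond come? The computed structure has C4-H5 with a bond order of 0.43, C5-H5 with a bond order of 0.51 and C1-C4 with a bond order of 0.35. Around N6 we find C1-N6 with a bond order of 1.39 and C5-N6 with a bond order of 1.02. C1-C4 stands at 65% of its change in bond order, and C5-H5 stands at 44% of its change in bond order. The three forming and breaking bonds have made 51% of their change in bond order on average. The blind forecast that the transition state would be late does not hold: this is a central transition state.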